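Faced with `C[Si](C)(C)[C:4]([C@@H:3](F)[CH2:6][CH:5]=[CH2:7])=[CH2:8]>>C[Si](C)(C)/[C:4](=[CH:3]\F)[CH2:8][CH2:7][CH:5]=[CH2:6]`, the forecaster pictured a cyclic array of six atoms. The chain runs from C8 through C4, C3, C6 and C5 to C7. C4 carries the trimethylsilyl group, C3 carries the fluorine, and both ends of the chain are alkene carbons. As drawn, C6-C3 breaks and C7-C8 forms, C3-C4 and C5-C6 rise to double bonds, and C7-C5 and C4-C8 drop to single bonds. As drawn, from left to right, this step is a Cope rearrangement.

What has to be known about this step? Three things: how long the two changing bonds are at the transition state, where that point lies between the two ends, and how high it stands.

The forecaster judged the fluorine on C3 to be the telling substituent for the lengths. An electronegative atom on a carbon whose bond is loosening should make that bond stretch further. The breaking C6-C3 should therefore stand somewhat longer than the forming C7-C8 at the transition state. The forecaster also reasoned that the product alkene between C3 and C4 would be better substituted than the reactant alkene between C4 and C8, and conjugated with silicon. The step should then run downhill, which should pull the transition state toward the reactant side. The stretch at C3 would push the other way, and the forecaster concluded that the transition state would be central. The forecaster reasoned from the unsubstituted parent for the height. The silyl group on C4 and the fluorine on C3 should each take something off that parent's barrier.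

Now the tests, one at a time. Does a single saddle point join the two ends? The path has a single stage, and the saddle point carries a single imaginary frequency of 581i cm-1. The ring of six reacting atoms at the transition state is a chair.

How long is the bond that breaks? The calculation has a C6-C3 distance of 1.54 Å at the reactant end of the path and a C6-C3 distance of 2.04 Å at the transition state. The forecast of 2.15 Å for C6-C3 came out 0.11 Å too long, which counts as a hit. And the bond that forms? Here the optimised structures give a C7-C8 distance of 1.55 Å at the product end of the path and a C7-C8 distance of 2.06 Å at the transition state. The forecast of 2.05 Å for C7-C8 came out 0.01 Å too short, which counts as a hit. Set side by side, C7-C8 at the transition state, 2.06 Å, and C6-C3, 2.04 Å, are about the same.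

How far has each bond come? Distances are one measure, and this question needs a second. For that second measure, the bond orders are of Wiberg's kind, in the IAO basis and the charges are IAO charges, at B3LYP-D3(BJ)/def2-SVP. The two bonds under test show a bond order of 0.49 for C7-C8 at the transition state and a bond order of 0.49 for C6-C3. Two of the remaining ring bonds carry a bond order of 1.42 for C5-C6 and a bond order of 1.37 for C3-C4. Their two neighbours carry a bond order of 1.43 for C7-C5 and a bond order of 1.41 for C4-C8. Measured against the two ends of the path, C7-C8 has made 50% of its change in bond order, and C6-C3 has made 50% of its change in bond order. The blind forecast that the transition state would be central holds: the transition state is central.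

One question remains: how high does the saddle point stand? Unless something else is named, an energy here is an electronic energy at ωB97M-V/def2-TZVP on geometries from B3LYP-D3(BJ)/def2-SVP in the gas phase and a barrier is counted from the minimum at the reactant end of the path. The overall balance of the step is a 0.6 kcal/mol reaction energy between the minima at the two ends of the path, in electronic energy at ωB97M-V/def2-TZVP//B3LYP-D3(BJ)/def2-SVP in the gas phase. The price of reaching the saddle point is a barrier of 37.7 kcal/mol above the minimum at the reactant end of the path, in electronic energy at ωB97M-V/def2-TZVP//B3LYP-D3(BJ)/def2-SVP in the gas phase. The blind forecast of 31.0 kcal/mol for the barrier in electronic energy above the minimum at the reactant end of the path at ωB97M-V/def2-TZVP//B3LYP-D3(BJ)/def2-SVP in the gas phase came out 6.7 kcal/mol too low.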